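Start with what the drawing settles, and nothing beyond it. The shared molecule, `C=C/[CH:6]=[N+:9](\C)[CH2-:8]`, has a vinyl group on C6, a bare methylene end at C8 and a methyl group on N9. One partner is `CS[C:1]#[C:3]C`, with a methylthio group on C1 and a methyl group on C3. The other is `C[C:3]#[C:1]C(F)(F)F`, with a trifluoromethyl group on C1 and again a methyl group on C3. The reaction as drawn for the first partner is `C=C/[CH:6]=[N+:9](\C)[CH2-:8].CS[C:1]#[C:3]C>>C=C[C@H:6]1[N:9](C)[CH2:8][C:1](SC)=[C:3]1C`. Two new bonds, C6-C3 and C8-C1, close a ring of five atoms. The varied group therefore stands directly on C1, an atom that gains a bond.

What has to be known first is where the two barriers lie, and how far apart. The forecaster reasoned that the new bonds would depend mainly on donation from the shared molecule into the empty orbital of the alkyne. It reasoned that the trifluoromethyl group would pull density out of the triple bond and lower that orbital. The methylthio group should instead donate lone-pair density into the triple bond and raise that orbital. The forecaster concluded that the trifluoromethyl alkyne would have the lower barrier. The forecaster expected only a limited gap, because C6 and the methyl group on C3 would be the same for both members.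

What follows is electronic energy at ωB97M-V/def2-TZVP on geometries from B3LYP-D3(BJ)/def2-SVP in the gas phase wherever nothing else is named, with each barrier counted from the separated molecules. On the order of the two barriers, the blind forecast that the trifluoromethyl member would have the lower barrier holds: the barrier in electronic energy above the separated molecules at ωB97M-V/def2-TZVP//B3LYP-D3(BJ)/def2-SVP in the gas phase for the trifluoromethyl member, -4.7 kcal/mol, is lower than that for the methylthio member, -1.4 kcal/mol. The blind forecast of 3.0 kcal/mol for the gap by which the trifluoromethyl member would lie below the other, both barriers taken in electronic energy above the separated molecules at ωB97M-V/def2-TZVP//B3LYP-D3(BJ)/def2-SVP in the gas phase, came out 0.3 kcal/mol too small, which counts as a hit. How large is the difference itself? The barrier in electronic energy above the separated molecules at ωB97M-V/def2-TZVP//B3LYP-D3(BJ)/def2-SVP in the gas phase of the methylthio member lies 3.3 kcal/mol above that of the trifluoromethyl member. A sceptic also asks what the level of the geometries gives alone. The barrier in electronic energy above the separated molecules at B3LYP-D3(BJ)/def2-SVP in the gas phase for the methylthio member, -3.6 kcal/mol, is higher than that for the trifluoromethyl member, -7.1 kcal/mol.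

What, then, do the two transition states look like? The varied group stands on C1. The bond to ask about next is C8-C1. C8-C1 at the transition state of the trifluoromethyl member, 2.44 Å, is longer than that bond at the transition state of the methylthio member, 2.39 Å. And the bond at the other alkyne carbon, C3? C6-C3 at the transition state of the methylthio member, 2.56 Å, is shorter than that bond at the transition state of the trifluoromethyl member, 2.70 Å. How do the two distances stand inside each member? C8-C1 at the transition state of the methylthio member, 2.39 Å, is shorter than C6-C3, 2.56 Å, and C6-C3 at the transition state of the trifluoromethyl member, 2.70 Å, is longer than C8-C1, 2.44 Å.

Distance is one measure and bond order is another. The bond orders are of Wiberg's kind, in the IAO basis, at B3LYP-D3(BJ)/def2-SVP. C8-C1 and C6-C3 are about equally far along at the transition state of the methylthio member, and C8-C1 and C6-C3 are about equally far along at the transition state of the trifluoromethyl member. The two members are about the same in the share of its change in bond order that C6-C3 has made and the share of its change in bond order that C8-C1 has made, all at the transition state. Where on the path do these saddle points stand? The transition state is early in both members.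

Where does the step end? The reaction energy in electronic energy between the separate, relaxed molecules of the two sides at ωB97M-V/def2-TZVP//B3LYP-D3(BJ)/def2-SVP in the gas phase for the trifluoromethyl member, -87.7 kcal/mol, is lower than that for the methylthio member, -83.6 kcal/mol.

Does the C6-C3 distance at the transition state go along with the barrier here?

In this pair the lower barrier in electronic energy above the separated molecules at ωB97M-V/def2-TZVP//B3LYP-D3(BJ)/def2-SVP in the gas phase goes with the longer C6-C3 distance at the transition state.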